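`c1ccc([CH:5]=[N+:4]=[N-:2])cc1.C[C:6]#[C:9]CC#N`

I look at the groups first. C5 carries a phenyl group and one hydrogen. N2 is the far end of the diazo group, and N4 stands between it and C5. C6 carries a methyl group. C9 carries a cyanomethyl group, so the cyano group sits one carbon away from C9.

Now the whole step: `c1ccc([CH:5]=[N+:4]=[N-:2])cc1.C[C:6]#[C:9]CC#N>>C[C:6]1=[C:9](CC#N)[N:2]=[N:4][C@@H:5]1c1ccccc1`. Two bonds form, C5-C6 and N2-C9. The product ring holds five atoms: C5, C6, C9, N2 and N4. As drawn, from left to right, this step is a 1,3-dipolar cycloaddition of a diazo compound to an alkyne.

How high should this climb be? The forecaster reasoned that the phenyl group would lower the energy of the dipole and raise the barrier. It reasoned that the alkyl groups on C6 and C9 should raise the barrier again. The forecaster judged alkynes to be poorer partners than alkenes. And how far down should the step go? The forecaster reasoned that two new sigma bonds should replace one alkyne pi bond and the pi bond of the dipole. It expected lost phenyl conjugation and the cost of the new ring to offset part of that gain.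

Now I need energies. Unless something else is named, barriers are counted from the separated molecules and given in electronic energy, in the gas phase, at ωB97M-V/def2-TZVP//B3LYP-D3(BJ)/def2-SVP. The calculation gives a barrier of 15.9 kcal/mol above the separated molecules, in electronic energy at ωB97M-V/def2-TZVP//B3LYP-D3(BJ)/def2-SVP in the gas phase. As for that climb, the blind forecast of 19.0 kcal/mol for the barrier in electronic energy above the separated molecules at ωB97M-V/def2-TZVP//B3LYP-D3(BJ)/def2-SVP in the gas phase turned out 3.1 kcal/mol too high.

I keep the saddle point and change the kind of energy. The vibrations enter, and I get a barrier of 17.0 kcal/mol above the separated molecules, in electronic energy with zero-point energy at ωB97M-V/def2-TZVP//B3LYP-D3(BJ)/def2-SVP in the gas phase. I move on to enthalpy and find a barrier of 16.5 kcal/mol above the separated molecules, in enthalpy at ωB97M-V/def2-TZVP//B3LYP-D3(BJ)/def2-SVP in the gas phase. Free energy brings a barrier of 29.7 kcal/mol above the separated molecules, in free energy (harmonic, 1 atm) at ωB97M-V/def2-TZVP//B3LYP-D3(BJ)/def2-SVP in the gas phase.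

The treatment of low modes after Grimme places each vibration's entropy between that of a harmonic oscillator and that of a free rotor, the softer vibration lying closer to the rotor, while zero-point energy and enthalpy stay harmonic. With that treatment I have a barrier of 30.7 kcal/mol above the separated molecules, in free energy (low modes after Grimme, 1 atm) at ωB97M-V/def2-TZVP//B3LYP-D3(BJ)/def2-SVP in the gas phase.

The standard state is my next switch. It brings a barrier of 27.8 kcal/mol above the separated molecules, in free energy (harmonic, 1 M) at ωB97M-V/def2-TZVP//B3LYP-D3(BJ)/def2-SVP in the gas phase. With the low modes treated after Grimme, I arrive at a barrier of 28.8 kcal/mol above the separated molecules, in free energy (low modes after Grimme, 1 M) at ωB97M-V/def2-TZVP//B3LYP-D3(BJ)/def2-SVP in the gas phase.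

Now I hold the structures still and switch methods. Level after level on the same structures (the saddle point and the minima on both sides, from B3LYP-D3(BJ)/def2-SVP), the barrier in electronic energy above the separated molecules in the gas phase reads 12.6 kcal/mol at B3LYP-D3(BJ)/def2-SVP, 10.7 kcal/mol at B3LYP-D3(BJ)/6-31G(d), 14.8 kcal/mol at M06-2X/6-31G(d), 12.3 kcal/mol at PBE0-D3(BJ)/def2-SVP and 15.9 kcal/mol at ωB97M-V/def2-TZVP. I take each against the geometry's own level. For the first, going from B3LYP-D3(BJ)/def2-SVP to B3LYP-D3(BJ)/6-31G(d)//B3LYP-D3(BJ)/def2-SVP, in electronic energy in the gas phase, lowers the barrier, counted from the separated molecules, by 1.9 kcal/mol. For the second, going from B3LYP-D3(BJ)/def2-SVP to M06-2X/6-31G(d)//B3LYP-D3(BJ)/def2-SVP, in electronic energy in the gas phase, raises the barrier, counted from the separated molecules, by 2.2 kcal/mol. For the third, going from B3LYP-D3(BJ)/def2-SVP to PBE0-D3(BJ)/def2-SVP//B3LYP-D3(BJ)/def2-SVP, in electronic energy in the gas phase, moves the barrier, counted from the separated molecules, by 0.3 kcal/mol: the two values count as about the same.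

Solvent comes last. I begin with one continuum model: at B3LYP-D3(BJ)/def2-SVP, in electronic energy, a conductor-like polarizable continuum model of acetonitrile in place of the gas phase raises the barrier, counted from the separated molecules, by 1.9 kcal/mol. I try a second one: at B3LYP-D3(BJ)/def2-SVP, in electronic energy, the SMD (solvation model based on density) continuum model of acetonitrile in place of the gas phase raises the barrier, counted from the separated molecules, by 2.1 kcal/mol. Then I switch solvents: at B3LYP-D3(BJ)/def2-SVP, in electronic energy, the SMD (solvation model based on density) continuum model of toluene in place of the gas phase raises the barrier, counted from the separated molecules, by 1.5 kcal/mol.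

Where does the step lead? I start with a reaction energy of -43.1 kcal/mol between the minima at the two ends of the path, in electronic energy at B3LYP-D3(BJ)/def2-SVP in the gas phase. The calculation finds a reaction energy of -48.9 kcal/mol between the minima at the two ends of the path, in electronic energy at ωB97M-V/def2-TZVP//B3LYP-D3(BJ)/def2-SVP in the gas phase. I also note a reaction energy of -54.5 kcal/mol between the separate, relaxed molecules of the two sides, in electronic energy at ωB97M-V/def2-TZVP//B3LYP-D3(BJ)/def2-SVP in the gas phase. The blind forecast of -42.0 kcal/mol for the reaction energy in electronic energy between the separate, relaxed molecules of the two sides at ωB97M-V/def2-TZVP//B3LYP-D3(BJ)/def2-SVP in the gas phase turned out 12.5 kcal/mol too high.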